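Look at the reaction as drawn, and begin with the groups on its reacting atoms: `c1(/[CH:1]=[CH:8]/C(NS(=O)(=O)c2ccccc2)=O)ccccc1.[CH:3]1=[CH:7]C[CH:6]=[CH:4]1.FC(c1cc(cc(C(F)(F)F)c1)NC(=S)Nc1cc(cc(C(F)(F)F)c1)C(F)(F)F)(F)F>>[CH:3]1=[CH:4][C@@H:6]2[C@@H:1](c3ccccc3)[C@H:8](C(NS(=O)(c3ccccc3)=O)=O)[C@H:7]1C2.c1(NC(=S)Nc2cc(cc(C(F)(F)F)c2)C(F)(F)F)cc(cc(c1)C(F)(F)F)C(F)(F)F`. In the substrate, a double bond joins C8 and C1. C8 carries the carbonyl group, whose nitrogen bears a sulfonyl group with a phenyl ring on it. C1 carries a phenyl ring of its own. What about the cyclopentadiene? Its methylene carbon sits between C6 and C7, C6 is bonded to C4, and C7 is bonded to C3. The diaryl thiourea, with its four trifluoromethyl groups, stands unchanged on both sides of the arrow.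

In kind, the step is a Diels-Alder reaction of an unsaturated carbonyl compound with a thiourea beside it.

Which bonds have to change? C1-C6 forms, and C8-C7 forms. C8-C1 turns into a single bond, C6-C4 turns into a single bond, C3-C7 becomes a single bond, and C4-C3 turns into a double bond. Now you can put the open questions. Are C1-C6 and C8-C7 equally long at the transition state? What has become of the other bonds there? How high is the barrier?

Take the lengths. C1-C6 at the saddle point, 2.15 Å, is shorter than C8-C7, 2.27 Å. For comparison, the product has a C1-C6 separation of 1.57 Å in the path's last minimum and C8-C7 measuring 1.57 Å at the path's end.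

Now turn to the bonds themselves. The Wiberg bond orders are those of GFN2-xTB. What do the new bonds carry at the saddle point? The optimised structure has a C1-C6 bond order of 0.35 at the saddle and a C8-C7 bond order of 0.27. And the bonds drawn double in the reactants? They come in with a C8-C1 bond order of 1.41 at the saddle, a C6-C4 bond order of 1.44 and a C3-C7 bond order of 1.47. The bond between the two inner diene carbons shows a C4-C3 bond order of 1.40.

So how high is the climb?

Geometries and energies are those of the neural network potential OrbMol v2. The potential imitates ωB97M-V with def2-TZVPD. Energies and geometries both carry a correction from a small network taught on like steps at the potential's target DFT level. Gas-phase electronic energy is meant, measured from the minimum on the reactant side; in that minimum the molecules form a single complex. The calculation gives an activation barrier of 18.4 kcal/mol. And the balance of the whole step? The step as drawn comes with an energy of reaction of -21.7 kcal/mol from start to end of the path, with the products together as one complex. One arrangement and conformer of the partners was followed, and a lower one may exist. Not drawn is a hydrogen bond at all three points, from a hydrogen on nitrogen of the diaryl thiourea to a carbonyl oxygen. The carbonyl group on the alkene lies under the diene (endo), and the other approach is not told here.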